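`COc1cccc([C@@:1]2(C)[CH2:8][C:2](=O)[N:5]2C)c1`

How far does the barrier to opening this small ring move when all we touch is one group on the aryl ring at C1, and which other quantity moves with it?

Let us put one member on the board as a reaction, the 3-methoxyphenyl one: `COc1cccc([C@@:1]2(C)[CH2:8][C:2](=O)[N:5]2C)c1>>COc1cccc([C:1](C)=[CH2:8])c1.C[N:5]=[C:2]=O`. We read the left side atom by atom. A four-membered ring holds C1, C8, C2 and N5, in that order around the ring. C1 carries a methyl group and the aryl group, C8 is a methylene carbon, C2 is a carbonyl carbon, and N5 carries a methyl group and is bonded back to C1. On the right side the ring is gone and two separate molecules stand on the board. Two bonds break, C8-C2 and C1-N5, and these lie opposite each other in the ring. The two remaining ring bonds survive the event. C8-C1 rises to a double bond, and N5-C2 rises to a double bond. That leaves the alkene `C=C(C)c1cccc(OC)c1` and the small molecule `CN=C=O`.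

All four members share this ring, these labels and these two breaking bonds. What differs is the group on the aryl ring. We write the other three reactants beside the one we have, the 3-(trifluoromethyl)phenyl, 4-bromophenyl and 3-cyanophenyl members in that order: `C[N:5]1[C:2](=O)[CH2:8][C@:1]1(C)c1cccc(C(F)(F)F)c1`, `C[N:5]1[C:2](=O)[CH2:8][C@@:1]1(C)c1ccc(Br)cc1` and `C[N:5]1[C:2](=O)[CH2:8][C@@:1]1(C)c1cccc(C#N)c1`. Now we trace outward from C1. C1 is bonded to one aryl carbon, and the varied group stands on the aryl ring, away from C1, C8, C2 and N5 alike. In the 3-methoxyphenyl, 3-(trifluoromethyl)phenyl and 3-cyanophenyl members the group stands on the ring carbon one atom removed from the carbon bonded to C1. In the 4-bromophenyl member the bromine stands on the ring carbon across from that carbon. That sorts the board into two groups, three members with one placement and one member with the other. Among the three, the atom bonded to the aryl ring is oxygen for the methoxy group and carbon for the trifluoromethyl and cyano groups.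

Several things are open, then. How high is the barrier for each member? How wide is the spread across the four? Does the reaction energy shift from member to member? How far have the two bonds come at the transition state, how evenly, and what charge do the atoms of the ring carry there?

We begin with the barrier, and we fix our convention on the board: the setting, unless another is named: electronic energy, ωB97M-V/def2-TZVP//B3LYP-D3(BJ)/def2-SVP, the gas phase, with a barrier measured from the reactant at its lowest located minimum. Take the 3-methoxyphenyl and 3-(trifluoromethyl)phenyl members as a pair. In the calculation, the barrier in electronic energy above the reactant at its lowest located minimum at ωB97M-V/def2-TZVP//B3LYP-D3(BJ)/def2-SVP in the gas phase for the 3-methoxyphenyl member, 51.9 kcal/mol, and that for the 3-(trifluoromethyl)phenyl member, 51.9 kcal/mol, are about the same. Now the other pair, the 4-bromophenyl and 3-cyanophenyl members. Computed side by side, the barrier in electronic energy above the reactant at its lowest located minimum at ωB97M-V/def2-TZVP//B3LYP-D3(BJ)/def2-SVP in the gas phase for the 3-cyanophenyl member, 52.3 kcal/mol, is higher than that for the 4-bromophenyl member, 51.1 kcal/mol. Across the whole board we write down a range of 1.2 kcal/mol between the lowest and the highest value of the barrier in electronic energy above the reactant at its lowest located minimum at ωB97M-V/def2-TZVP//B3LYP-D3(BJ)/def2-SVP in the gas phase in the series.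

Does the reaction energy shift along with the barrier? We fill in one line per member. We write down a reaction energy of 19.9 kcal/mol in electronic energy between the separate, relaxed molecules of the two sides at ωB97M-V/def2-TZVP//B3LYP-D3(BJ)/def2-SVP in the gas phase for the 3-methoxyphenyl member. Beside that goes a reaction energy of 19.0 kcal/mol in electronic energy between the separate, relaxed molecules of the two sides at ωB97M-V/def2-TZVP//B3LYP-D3(BJ)/def2-SVP in the gas phase for the 3-(trifluoromethyl)phenyl member. Under these we put a reaction energy of 19.0 kcal/mol in electronic energy between the separate, relaxed molecules of the two sides at ωB97M-V/def2-TZVP//B3LYP-D3(BJ)/def2-SVP in the gas phase for the 4-bromophenyl member. And we add a reaction energy of 18.8 kcal/mol in electronic energy between the separate, relaxed molecules of the two sides at ωB97M-V/def2-TZVP//B3LYP-D3(BJ)/def2-SVP in the gas phase for the 3-cyanophenyl member.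

Next we turn to the saddle point itself, and to the two breaking bonds. We need one definition for that: by bond order is meant the Wiberg bond order in the IAO basis, by charge the IAO charge, at B3LYP-D3(BJ)/def2-SVP. Where does the saddle point lie along the path? The calculation finds that the transition state is central in all four members. How far have the two bonds come on average? On average the two breaking bonds stand at 54% of their change in bond order at the transition state of the 3-methoxyphenyl member, and on average the two breaking bonds stand at 53% of their change in bond order at the transition state of the 3-(trifluoromethyl)phenyl member. On average the two breaking bonds stand at 53% of their change in bond order at the transition state of the 4-bromophenyl member, and on average the two breaking bonds stand at 54% of their change in bond order at the transition state of the 3-cyanophenyl member.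

Which of the two bonds has come further in each member? C1-N5 is further along than C8-C2 at the transition state of the 3-methoxyphenyl member, and C1-N5 is further along than C8-C2 at the transition state of the 3-(trifluoromethyl)phenyl member. For the remaining pair, C1-N5 is further along than C8-C2 at the transition state of the 4-bromophenyl member, and at the transition state of the 3-cyanophenyl member, C1-N5 is further along than C8-C2.

How evenly do the two bonds change? We note a synchronicity of 0.42 at the transition state of the 3-methoxyphenyl member and a synchronicity of 0.42 at the transition state of the 3-(trifluoromethyl)phenyl member. Alongside these stand a synchronicity of 0.41 at the transition state of the 4-bromophenyl member and a synchronicity of 0.44 at the transition state of the 3-cyanophenyl member.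

The charges come next, and we look at the two ring atoms that stay bonded to each other in the small molecule. N5 gives up its bond to C1. On the board we put N5 with a charge of -0.43 e at the transition state of the 3-methoxyphenyl member and N5 with a charge of -0.42 e at the transition state of the 3-(trifluoromethyl)phenyl member. Beside them we write N5 with a charge of -0.42 e at the transition state of the 4-bromophenyl member and N5 with a charge of -0.41 e at the transition state of the 3-cyanophenyl member. C2 is the carbon that gives up its bond to C8. Here we note C2 with a charge of 0.41 e at the transition state of the 3-methoxyphenyl member and C2 with a charge of 0.40 e at the transition state of the 3-(trifluoromethyl)phenyl member. The board ends with C2 with a charge of 0.40 e at the transition state of the 4-bromophenyl member and C2 with a charge of 0.41 e at the transition state of the 3-cyanophenyl member.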